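Let us put the step on the board: `[c:6]12c(C(C)(C)[C@@H](O)[C@@H]2n2c(cccc2)=O)cc[c:8]([N+]([O-])=O)[cH:7]1.[CH3:5]>>c1c(n([C@@H]2[C:6]3=C(C=C[C:8]([N+](=O)[O-])[C@@H:7]3[CH3:5])C(C)([C@H]2O)C)ccc1)=O`. In kind, the step is an addition of a small carbon radical to a ring carbon of a six-membered aromatic ring.

We begin with someone who sees only these structures. The forecaster thought that the new bond would turn C7 into a saturated centre and leave a cyclohexadienyl radical with spin density on C8. The forecaster reasoned that the unpaired electron could delocalise into the nitro group on C8. It argued that this should stabilise the adduct and to a lesser degree the transition state. The forecaster thought that the nitro group should also lower the ring's acceptor orbital. It reasoned that polar effects should help a little with a mildly nucleophilic methyl radical. The electronic barrier should therefore be lower than for plain benzene. The forecaster reasoned that the dominant term in the free energy would be entropic, since two species combining into one would lose translational and rotational freedom. The forecaster argued that forming a strong carbon-carbon bond should make the addition exothermic. It inferred that the transition state should be early and that the forming bond should remain long. It also thought that the activated ring should push that bond very slightly longer than for benzene.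

Now let us read the board ourselves. As drawn, the substrate has a nitro group on C8 and a hydrogen on C7. One bond forms, C7-C5. In the product, C8-C7 and C7-C6 each drop to a single bond, and the unpaired electron is drawn on C8.

Time for energies. Values are gas-phase free energy (298 K, 1 atm, low modes after Grimme), measured from the separated molecules. Energies and geometries come from a neural network potential, OrbMol v2.

How high is the climb? The computation returns a barrier of 15.9 kcal/mol. The blind guess of 15.0 kcal/mol for the barrier proved 0.9 kcal/mol too low. A single starting conformer stands behind the barrier.

The step as a whole has a reaction energy that comes to -6.8 kcal/mol between the separate, relaxed molecules of the two sides.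

Let us turn to the ring bonds at C7. One picture shows C8-C7 at 1.38 Å in the path's first minimum and C7-C6 measuring 1.38 Å at the path's reactant end. Another picture shows C8-C7 at 1.41 Å in the transition state and C7-C6 measuring 1.41 Å in the transition state. The remaining picture shows a C8-C7 length of 1.49 Å in the path's last minimum and C7-C6 measuring 1.49 Å at the product end of the path.

That brings us to the new bond. Our two pictures of it have C7-C5 measuring 1.55 Å at the product end of the path and C7-C5 measuring 2.23 Å at the transition state. The guess of 2.30 Å for C7-C5 was 0.07 Å too long. The potential approximates ωB97M-V in def2-TZVPD. One shift fitted to DFT on related steps raised the energy of the separated reactants by four tenths of a kcal/mol.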